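Question: for the step `C[N:1]=[C:7]=Nc1cccc(F)c1.[O:4]=[CH:9][OH:6]>>C[NH:1]/[C:7](=N/c1cccc(F)c1)[O:4][CH:9]=[O:6]`, which bonds change, in what sequence, and how high is the barrier?

Answer: C7 stands between two nitrogen atoms, and a double bond joins it to each. N1 carries a methyl group; the other nitrogen carries a phenyl ring with a fluorine atom meta to that nitrogen. In the second molecule, C9 carries one hydrogen atom, a double bond to O4 and a single bond to O6, and O6 holds H6. Partner A is `C[N:1]=[C:7]=Nc1cccc(F)c1`, which bears N1 and C7, and partner B is `[O:4]=[CH:9][OH:6]`, which bears H6, O4, O6 and C9. As drawn, from left to right, this step is an addition of a carboxylic acid to a carbodiimide over a ring of six, giving the O-acylisourea.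

Reading the two sides of the drawing, N1-H6 and C7-O4 form, and O6-H6 breaks. N1-C7 drops to a single bond, O4-C9 drops to a single bond, and C9-O6 rises to a double bond. H6 thus travels from O6 to N1, while O4 attaches to C7. The methyl group stays on N1, and C9 keeps its hydrogen atom.

Do the two bonds to H6 change in concert, and does the new carbon-oxygen bond keep pace with them? Where between reactant and product does the saddle point lie? Which partner gives electrons?

How far each bond has come needs a measure. The bond orders are of Wiberg's kind, in the IAO basis and the charges are IAO charges, at B3LYP-D3(BJ)/def2-SVP. The optimised structure of the saddle point has N1-H6 at 1.18 Å and C7-O4 at 2.12 Å and O6-H6 at 1.33 Å at the transition state. The path starts with O6-H6 at 1.00 Å at the reactant end of the path and closes with N1-H6 at 1.02 Å at the product end of the path and C7-O4 at 1.41 Å. Counted in bond order, N1-H6 stands at 58% of its change in bond order at the transition state, and O6-H6 stands at 59% of its change in bond order. C7-O4 stands at 24% of its change in bond order, and the three forming and breaking bonds have made 47% of their change in bond order on average. For the sequence, along the path N1-H6 changes before C7-O4, and along the path O6-H6 and N1-H6 change together. Along the path the bonds change in one stage, and the saddle point is central.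

On the flow of electrons, the frontier orbitals come next: the gap from the HOMO of partner A to the LUMO of partner B at B3LYP-D3(BJ)/def2-SVP, 6.1 eV, is smaller than the gap from the HOMO of partner B to the LUMO of partner A at B3LYP-D3(BJ)/def2-SVP, 7.1 eV. At the saddle point itself, partner A has given up 0.21 e of charge at the transition state.

What remains is the height of the climb and the place where the step ends. For these, energies are given in free energy (harmonic, 1 atm) at ωB97M-V/def2-TZVP//B3LYP-D3(BJ)/def2-SVP in the gas phase and a barrier is counted from the separated molecules, unless something else is named. The calculation gives a barrier of 19.6 kcal/mol at ωB97M-V/def2-TZVP//B3LYP-D3(BJ)/def2-SVP in the gas phase, in free energy (harmonic, 1 atm), above the separated molecules. The step closes with a reaction energy of -2.9 kcal/mol at ωB97M-V/def2-TZVP//B3LYP-D3(BJ)/def2-SVP in the gas phase, in free energy (harmonic, 1 atm), between the separate, relaxed molecules of the two sides.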